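On seeing the two molecules, the forecaster thought of a cycloaddition in which a four-atom unit of one molecule would meet the ring double bond of the other. What do the drawings themselves settle? Partner A is `C=C[C:3](=[O:8])[CH:5]=[CH2:4]`, which bears C3, C4, C5 and O8, and partner B is `[CH:1]1=[CH:2]CC1`, which bears C1 and C2. In partner A the chain runs from O8 through C3 and C5 to the methylene end C4. In partner B the atoms C1 and C2 share the double bond of a four-membered ring. In the product `C=CC1=CC[C@H]2CC[C@H]2O1` a new six-membered ring containing oxygen is fused to that four-membered ring. The whole change reads `C=C[C:3]([CH:5]=[CH2:4])=[O:8].C1C[CH:1]=[CH:2]1>>C=C[C:3]1=[CH:5][CH2:4][C@H:2]2CC[C@H:1]2[O:8]1`.

How high would the climb be? The forecaster reasoned that the small ring of the alkene should give way readily. It reasoned that this should keep the barrier under that of an ordinary alkene with the same ketone. The forecaster argued that oxygen would be a poor bond former at long range, so that the barrier should still stand over that of an all-carbon case.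

How long would the two new bonds be at the saddle point? The forecaster pictured the carbon terminus as the electrophilic end of the chain. It expected that end to bind tightly to its ring carbon and the distance there to be the shorter of the two. The oxygen contact was expected to stay clearly longer.

Where on the path would the saddle point stand? The forecaster judged that one moderately advanced bond and one slow bond should place the transition state centrally.

Now to the calculation, one question at a time. What has to be known first is whether the saddle point is a proper one and what shape it has. The optimised structure is the exo one, the reacting atoms form a ring of six atoms, and it shows a single imaginary frequency of 484i cm-1. As for the course of the path, along the path the bonds change in one stage.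

What is the carbon-carbon distance? The saddle point has C4-C2 measuring 2.09 Å at the transition state. The forecast of 2.10 Å for C4-C2 is 0.01 Å longer than the calculated value and counts as a hit. For scale, the finished bond is C4-C2 measuring 1.54 Å at the product end of the path.

And the oxygen contact? The same structure has O8-C1 measuring 2.17 Å at the transition state. On this second distance, the forecast of 2.40 Å for O8-C1 is 0.23 Å longer than the calculated value. The path ends with O8-C1 measuring 1.41 Å at the product end of the path.

Which of the two stretches carries the motion over the saddle? In the computed mode, of the stretching of the two forming bonds in the imaginary mode, C4-C2 makes up 73%.

Which way does charge move between the molecules? Here a convention is needed: charges are IAO charges and bond orders are Wiberg bond orders in the IAO basis, at B3LYP-D3(BJ)/def2-SVP. With that fixed, partner A has taken up 0.17 e of charge at the transition state. The frontier orbitals speak to the same question: the gap from the HOMO of partner B to the LUMO of partner A at B3LYP-D3(BJ)/def2-SVP, 4.5 eV, is smaller than the gap from the HOMO of partner A to the LUMO of partner B at B3LYP-D3(BJ)/def2-SVP, 7.4 eV.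

How high is the barrier? Before any energy, its terms: energies are given in electronic energy at ωB97M-V/def2-TZVP//B3LYP-D3(BJ)/def2-SVP in the gas phase, unless something else is named, and a barrier is counted from the complex of the two partners. Does the choice of method matter? One functional with a small basis yields a barrier in electronic energy above the complex of the two partners at B3LYP-D3(BJ)/def2-SVP in the gas phase that comes to 18.9 kcal/mol. A second functional with a triple-zeta basis yields a barrier in electronic energy above the complex of the two partners at ωB97X-D/def2-TZVP//B3LYP-D3(BJ)/def2-SVP in the gas phase that comes to 24.8 kcal/mol. The reference method arrives at a barrier in electronic energy above the complex of the two partners at ωB97M-V/def2-TZVP//B3LYP-D3(BJ)/def2-SVP in the gas phase that comes to 24.1 kcal/mol. The blind forecast of 25.0 kcal/mol for the barrier in electronic energy above the complex of the two partners at ωB97M-V/def2-TZVP//B3LYP-D3(BJ)/def2-SVP in the gas phase lies 0.9 kcal/mol over the calculated value and counts as a hit. Beyond the saddle the system reaches a reaction energy in electronic energy between the minima at the two ends of the path at ωB97M-V/def2-TZVP//B3LYP-D3(BJ)/def2-SVP in the gas phase that comes to -32.9 kcal/mol.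

How far have the bonds come at the top? In bond-order terms, C4-C2 has covered 43% of the way to its product bond order at the transition state, and O8-C1 has covered 28% of the way to its product bond order. On average the two forming bonds stand at 35% of their change in bond order. Regarding the place of the saddle point on the path, the blind forecast that the transition state would be central does not hold: the saddle point is early.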